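`FC(F)(F)[C:2]#[N+:9][S-:4].FC(F)(F)[C:7]#[CH:6]>>FC(F)(F)[c:2]1[n:9][s:4][cH:6][c:7]1C(F)(F)F`

`Fc1ccccc1[C:2]#[N+:9][S-:4].FC(F)(F)[C:7]#[CH:6]>>Fc1ccccc1-[c:2]1[n:9][s:4][cH:6][c:7]1C(F)(F)F`

Taken from left to right as drawn, the one reaction is a 1,3-dipolar cycloaddition of a nitrile sulfide to an alkyne and so is the other.

One group changes between the two: the substituent on C2 is a trifluoromethyl group in the trifluoromethyl member and a 2-fluorophenyl ring in the 2-fluorophenyl member. Left-hand side, both members: two separate molecules. One is the nitrile sulfide, an open chain with C2 triple-bonded to N9 and N9 bonded to S4, carrying a formal plus on N9 and a formal minus on S4. The other is the same alkyne in both members: C7 triple-bonded to C6, with a trifluoromethyl group on C7 and a hydrogen on C6. Note to self: that group on C7 belongs to both members and is a separate thing from the group that varies. Right-hand side: one molecule, a five-membered ring running C2, N9, S4, C6, C7 and back to C2, with the formal charges gone. Two new bonds close it: C2-C7 forms and S4-C6 forms. The triple bonds between C2 and N9 and between C7 and C6 are gone; both atom pairs stay bonded as ring neighbours. The varied group stands directly on C2, an atom whose bonds change, on both sides of the reaction. In the trifluoromethyl member, C2 carries the group's carbon, which bears three fluorines. In the 2-fluorophenyl member, C2 carries a carbon of the benzene ring, and the fluorine stands on the ring carbon next to that one. On the right-hand side, C2 is also bonded to C7, the ring atom with the alkyne's trifluoromethyl group.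

Which member has the lower, that is the more negative, reaction energy is said only for differences above 1.0 kcal/mol; one definition serves both members: right-hand side less left-hand side, taken between the separate, relaxed molecules of the two sides; neither kind of energy has structures of its own: structures and harmonic frequencies are those of B3LYP-D3(BJ)/def2-SVP; the level B3LYP-D3(BJ)/def2-SVP and the gas phase are common to the four reaction energies; the conditions behind a free energy are an ideal gas at 1 atm for each molecule, and 298.15 K; both reactions join two molecules into one; the entropy lost with the free motion of two molecules enters only the free energy, with a plus sign.

In electronic energy the reaction energy of the trifluoromethyl member is -94.3 kcal/mol and that of the 2-fluorophenyl member -84.1 kcal/mol; the trifluoromethyl member's reaction energy is the lower of the two, by 10.2 kcal/mol.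

The trifluoromethyl member has a reaction energy of -76.1 kcal/mol in free energy, the 2-fluorophenyl member one of -66.3 kcal/mol; the difference comes to 9.8 kcal/mol, and the lower value belongs to the trifluoromethyl member.

The difference, the 2-fluorophenyl member's reaction energy less the trifluoromethyl member's, is what a formal exchange would cost or give: the 2-fluorophenyl member's reaction forwards together with the trifluoromethyl member's backwards.

Between electronic energy and free energy the shifts in reaction energy are +18.2 kcal/mol for the trifluoromethyl member, +17.8 kcal/mol for the 2-fluorophenyl member: the difference goes from +10.2 kcal/mol to +9.8 kcal/mol, a change of 0.4 kcal/mol.

For 363 pairs from 281 reactions of the class, 0.3 kcal/mol is the median size of a difference's change, 16.9 kcal/mol that of a reaction energy's shift; in eight pairs out of ten the change is 0.8 kcal/mol or less; 186 pairs can be ranked in electronic energy, and in free energy the ranking is unchanged in 170, reversed in none and lost, as too close, in 16; this pair was itself counted.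

Given a further pair from this class, the difference in electronic energy serves as the estimate in free energy, to within 0.8 kcal/mol eight times out of ten; the ranking is kept in 170 of 186 ranked pairs; for a single reaction energy the median shift is 16.9 kcal/mol, two times the difference's 0.3 kcal/mol or more; the 0.8 kcal/mol reflects how the differences scatter, not how accurate the harmonic treatment is.

In this pair the difference changes by 0.4 kcal/mol, within the rule's 0.8 kcal/mol; in electronic energy as in free energy, the lower reaction energy belongs to the trifluoromethyl member.

How often such an estimate holds was counted on some computed cases of the class; for further cases it may hold less often.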